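`N#Cc1cccc([C:7]#[N+:5][O-:6])c1.CCO[C:3]#[CH:2]`

We have two bonds to make, C7-C3 and O6-C2, and the drawing marks none to break: `N#Cc1cccc([C:7]#[N+:5][O-:6])c1.CCO[C:3]#[CH:2]>>CCO[c:3]1[c:7](-c2cccc(C#N)c2)[n:5][o:6][cH:2]1`. As drawn, from left to right, this step is a 1,3-dipolar cycloaddition of a nitrile oxide to an alkyne. Let us read the left side slowly. In the nitrile oxide, C7 is triply bonded to N5, N5 carries the formal plus charge, and O6 carries the formal minus charge. C7 also holds the benzene ring, whose cyano group stands meta to it. In the alkyne, C3 is triply bonded to C2, C3 holds the ethoxy group through its oxygen, and C2 holds the hydrogen.

On the right side, C7 is joined to C3 and O6 to C2, so a ring closes. Going round it from C2 we pass O6, N5, C7 and C3 and come back to C2. N5-O6, C7-N5 and C3-C2 stay in place as links of that ring, and the formal charges are gone. The ethoxy group ends up on C3, next to the carbon with the benzene ring, and the hydrogen on C2, next to O6.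

That is the whole drawing, and to go on we need the calculation. The level is B3LYP-D3(BJ)/def2-SVP in the gas phase, the energies are given in electronic energy and a barrier is counted from the complex of the two partners, unless something else is named. The bond orders are of Wiberg's kind, in the IAO basis.

Now we walk along the path from the reactant end. What separates C7 from C3, and O6 from C2, near the start of the stretch in which the bonds change? The point at 4% of the stretch of the path in which the bonds change has an electronic energy at B3LYP-D3(BJ)/def2-SVP in the gas phase of 15.2 kcal/mol above the complex of the two partners, with 2.48 Å for C7-C3 (bond order 0.08), 2.51 Å for O6-C2 (0.07).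

Where does the transition state lie on that stretch? The transition state is reached at 24% of the stretch of the path in which the bonds change. Judged by how far the bond changes have come at the transition state, 20% on average (under 40% early, over 60% late), the transition state is early; the per cent of the stretch says where it lies on the way, which is another measure. And how high is it? The calculation finds a 19.2 kcal/mol barrier at B3LYP-D3(BJ)/def2-SVP in the gas phase, in electronic energy, above the complex of the two partners. Beside it stands a 21.5 kcal/mol barrier at ωB97M-V/def2-TZVP//B3LYP-D3(BJ)/def2-SVP in the gas phase, in electronic energy, above the complex of the two partners. The path runs in one stage.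

We stay with the same two pairs of atoms, C7 with C3 and O6 with C2, and with the ring they close. What lengths and bond orders do they have further along? The point at 50% of the stretch of the path in which the bonds change has an electronic energy at B3LYP-D3(BJ)/def2-SVP in the gas phase of 5.6 kcal/mol above the complex of the two partners, with 1.90 Å for C7-C3 (bond order 0.68), 2.08 Å for O6-C2 (0.54). The path goes on beyond the point at 50% of that stretch: the energy there is still 82.2 kcal/mol above the minimum at the product end of the path. The calculation gives a -76.6 kcal/mol reaction energy at B3LYP-D3(BJ)/def2-SVP in the gas phase, in electronic energy, between the minima at the two ends of the path.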